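On the azide `COc1ccccc1[N:3]=[N+:6]=[N-:2]`, the nitrogen N3 sits directly on a benzene ring, and the ring carbon next to that point of attachment carries a methoxy group. N6 is the middle nitrogen of the chain, drawn with a plus charge. N2 is the far end, drawn with a minus charge and carrying no substituent. The partner `C[C:5]#[C:7]Br` is built around a carbon-carbon triple bond between C5 and C7, with a methyl group on C5 and a bromine atom on C7. Neither of these two carbons bears a hydrogen.

The whole change is `COc1ccccc1[N:3]=[N+:6]=[N-:2].C[C:5]#[C:7]Br>>COc1ccccc1-[n:3]1[n:6][n:2][c:5](C)[c:7]1Br`. The two molecules join at both ends of the azide chain: the N3-C7 bond forms and the N2-C5 bond forms. So the carbon with the bromine ends up tied to the nitrogen with the benzene ring, and the carbon with the methyl group ends up tied to the far nitrogen. No atom leaves; everything in the two starting molecules is found again in the product.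

That product, `COc1ccccc1-[n:3]1[n:6][n:2][c:5](C)[c:7]1Br`, is a triazole. Its five-membered ring holds three nitrogens in a row and two carbons. The benzene ring stays on N3, now a ring atom, and the methoxy group keeps its place next to the point of attachment. The bromine stays on C7, the ring neighbour of N3, so the bromine and the benzene ring stand on adjacent ring atoms. The methyl group stays on C5, which lies between C7 and N2. N6 lies between N3 and N2 and carries no substituent.

For this reaction's class there is a card, counted over 56 reactions that we computed ourselves; as drawn, each is a 1,3-dipolar cycloaddition of an azide to an alkyne, and each has a path that joins its two ends; all of them pair an azide with an internal alkyne or ethyne. At ωB97M-V/def2-TZVP//B3LYP-D3(BJ)/def2-SVP in the gas phase, all energies are electronic; a barrier counts from the separated molecules. The card's median barrier is 20.0 kcal/mol, and eight of ten of its barriers lie between 15.1 kcal/mol and 21.6 kcal/mol. With each member left out in turn, the median of the others misses its barrier by 2.0 kcal/mol on the mean and comes within two kcal/mol for 75% of them. This reaction's own estimate, made without it, is 20.0 kcal/mol. The barrier from the calculation itself is 19.6 kcal/mol. Against the card's middle eight tenths this barrier lies inside the span. The estimate missed by 0.4 kcal/mol, too high; that is smaller than the card's mean error of 2.0 kcal/mol. At the saddle point, N3-C7: between 2.15 Å and 2.30 Å in eight of ten of the card's reactions, 2.23 Å by the card's estimate, 2.22 Å in the calculation; N2-C5: between 2.12 Å and 2.25 Å in eight of ten of the card's reactions, 2.16 Å by the card's estimate, 2.18 Å in the calculation. By how far its bonds have changed, this is an early transition state.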